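The case is a single hydrogen shift within a five-membered ring, `Nc1c[cH:3][nH:7]c1O>>NC1=C(O)[NH2+:7][C-:3]=C1`. The reactant `Nc1c[cH:3][nH:7]c1O` is a ring of four carbons and one nitrogen. As drawn, N7 already carries a hydrogen of its own and is bonded to two ring carbons. One of them is C3, which bears H3 and no other substituent. The other bears the hydroxyl group, and the carbon beyond that one bears the amino group. Neither of these two groups sits on a reacting atom; the hydroxyl-bearing carbon is a direct neighbour of N7, while the amino-bearing carbon is one position further removed.

In the product `NC1=C(O)[NH2+:7][C-:3]=C1` the migrating hydrogen has gone to the neighbouring atom. C3-H3 breaks and N7-H3 forms. N7 then holds two hydrogens and is drawn with a positive formal charge, while C3 has no hydrogen left and is drawn with a negative one. C3 and N7 are directly bonded, so the reacting atoms C3, H3 and N7 close a ring of three atoms at the transition state.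

Several matters are open once the structures have been read. How high is the barrier for moving H3 across one ring bond? Where on the path does the transition state lie? How do the two bonds to H3 stand relative to one another there? Does the path pass through anything other than one continuous event?

Two conventions are needed for what comes next. For the bonding descriptors, the charges are IAO charges and the bond orders are of Wiberg's kind, in the IAO basis. For the energies, what follows is electronic energy at B3LYP-D3(BJ)/def2-SVP in the gas phase wherever nothing else is named, with each barrier counted from the minimum at the reactant end of the path.

On the last of the questions, the calculation finds that the path has a single stage. The path can then be followed from the reactant end, with attention on how H3 is placed between its two partners. At a point on the reactant side of the stretch the thing to inspect is the distance from H3 to N7 set against its distance to C3: 27% into the stretch of the path in which the bonds change, the electronic energy at B3LYP-D3(BJ)/def2-SVP in the gas phase stands at 75.9 kcal/mol above the minimum at the reactant end of the path; N7-H3 is 1.43 Å long (bond order 0.16), C3-H3 is 1.22 Å long (0.73).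

The next thing to look for is the crossing region, where each bond to H3 reaches the midpoint of its change. According to the calculation, C3-H3 is half changed at 47% of the stretch of the path in which the bonds change, and N7-H3 is half changed at 50% of that stretch.

As to the location of the top of the path, the transition state lies at 58% of that stretch. On the relative progress of the two bonds, the calculation gives that at the transition state, C3-H3 and N7-H3 are about equally far along. In terms of overall progress, judged by how far the bond changes have come, the transition state is late.

The height of that point is the quantity of main interest. The path's own level yields a barrier of 91.1 kcal/mol in electronic energy above the minimum at the reactant end of the path at B3LYP-D3(BJ)/def2-SVP in the gas phase. A single-point evaluation on the same geometries yields a barrier of 88.3 kcal/mol in electronic energy above the minimum at the reactant end of the path at ωB97M-V/def2-TZVP//B3LYP-D3(BJ)/def2-SVP in the gas phase.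

What remains is the product end of the stretch, where the points of interest are the contact of H3 with C3 and the energy that the system still carries: 93% into the stretch of the path in which the bonds change, the electronic energy at B3LYP-D3(BJ)/def2-SVP in the gas phase stands at 85.2 kcal/mol above the minimum at the reactant end of the path; N7-H3 is 1.04 Å long (bond order 0.80), C3-H3 is 1.80 Å long (0.07).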